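Which carbon of the triple bond takes the sulfur? Here is the alkyne, `CC(C)(C)OC[C:3]#[CH:2]`. Here is its partner, `C[S:8][OH:5]`. I read the alkyne first. C3 bears the side chain with the tert-butyl ether. C2 bears a hydrogen and nothing else. So C3 is the substituted carbon and C2 is the terminal one. In the partner, S8 carries a methyl group and O5, and O5 carries H5. H5 has to leave O5 for one carbon, and S8 has to take the other carbon.

I write one fork as drawn: `CC(C)(C)OC[C:3]#[CH:2].C[S:8][OH:5]>>CC(C)(C)OC[C:3](=[CH2:2])[S@@:8](C)=[O:5]`. Here C3-S8 forms, C2-H5 forms and O5-H5 breaks. C2-C3 drops to a double bond, and O5-S8 rises to a double bond. Sulfur ends up on the substituted carbon, and the product has a methylene end.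

Now the other fork: `CC(C)(C)OC[C:3]#[CH:2].C[S:8][OH:5]>>CC(C)(C)OC/[CH:3]=[CH:2]/[S@:8](C)=[O:5]`. This time C2-S8 forms, C3-H5 forms and O5-H5 breaks. Again C2-C3 drops to a double bond, and O5-S8 rises to a double bond. Sulfur ends up on the terminal carbon, and C3 keeps the side chain.

Same starting molecules, two pairings of atoms. I have three things to settle, and I fix my terms before I ask them. Bond orders are Wiberg bond orders in the IAO basis and charges are IAO charges, at B3LYP-D3(BJ)/def2-SVP. How high is each barrier? How far has each bond come at each transition state? Where does the charge sit on the two alkyne carbons?

I start with the position of the two saddle points on their paths. The transition state is early in both paths. I take that and move on. How do the two saddle points compare as wholes? The two paths are about the same in the mean share of their change in bond order that the three forming and breaking bonds have made, the charge on S8, the charge on O5, the charge on H5 and the synchronicity, all at the transition state. I put those quantities aside. My attention goes to what differs.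

Now the heights. Unless the sentence names something else, read every energy as electronic energy at ωB97M-V/def2-TZVP on geometries from B3LYP-D3(BJ)/def2-SVP in the gas phase and every barrier as measured from the separated molecules. Both forks start from the same two molecules. I set the two barriers side by side. From the sulfur at less substituted carbon path to the sulfur at more substituted carbon path the barrier in electronic energy above the separated molecules at ωB97M-V/def2-TZVP//B3LYP-D3(BJ)/def2-SVP in the gas phase goes down by 3.9 kcal/mol, from 12.8 kcal/mol to 8.9 kcal/mol. I commit to the verdict: the sulfur at more substituted carbon path is favoured over the sulfur at less substituted carbon path, of the paths computed.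

Do the two products differ in energy as well? The reaction energy in electronic energy between the separate, relaxed molecules of the two sides at ωB97M-V/def2-TZVP//B3LYP-D3(BJ)/def2-SVP in the gas phase on the sulfur at less substituted carbon path, -34.2 kcal/mol, and that on the sulfur at more substituted carbon path, -33.9 kcal/mol, are about the same.

Next I go to the bonds at the saddle point with sulfur on C3. I have three drawn bonds to place there. C3-S8 is further along than C2-H5 at the transition state of the sulfur at more substituted carbon path, and C3-S8 is further along than O5-H5 at the transition state of the sulfur at more substituted carbon path. One question remains on this path: how do the two bonds of the moving hydrogen stand against each other? At the transition state of the sulfur at more substituted carbon path, O5-H5 and C2-H5 are about equally far along.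

Now the rival saddle point, with sulfur on C2. C2-S8 is further along than O5-H5 at the transition state of the sulfur at less substituted carbon path.

That leaves the two alkyne carbons. In each fork I name the carbon receiving the hydrogen, then the carbon receiving sulfur. Where does the charge sit when sulfur goes to C3? The saddle point shows a charge of -0.37 e on C2 at the transition state of the sulfur at more substituted carbon path beside a charge of -0.06 e on C3. And when sulfur goes to C2? There the optimised structure has a charge of -0.18 e on C3 at the transition state of the sulfur at less substituted carbon path beside a charge of -0.23 e on C2.

Last I look at the barriers once more. The barrier in electronic energy above the separated molecules at B3LYP-D3(BJ)/def2-SVP in the gas phase on the sulfur at more substituted carbon path, 2.4 kcal/mol, is lower than that on the sulfur at less substituted carbon path, 6.3 kcal/mol.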